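Start with what sits on the reacting atoms. The diene `o1[cH:7][cH:2][cH:6][cH:9]1` is a five-membered ring whose oxygen is bonded to both C7 and C9, the two carbons that will take new bonds; C2 and C6 lie between them. The partner `CS(=O)(=O)/[CH:5]=[CH:4]/C` is an alkene carrying a methylsulfonyl group on C5 and a methyl group on C4, on opposite sides of the double bond as drawn. In the product `CS(=O)(=O)[C@H:5]1[C@H:9]2O[C@H:7]([CH:2]=[CH:6]2)[C@@H:4]1C` the oxygen bridges C7 and C9, and the sulfonyl and methyl groups stand on neighbouring ring carbons.

Reading reactants against product, C7-C4 forms and C9-C5 forms. C7-C2 drops to a single bond, C6-C9 drops to a single bond, and C4-C5 drops to a single bond, while C2-C6 rises to a double bond. At the saddle point the reacting atoms form a ring of six atoms, and the approach located is the exo one. The saddle point and the minima on both sides were optimised at B3LYP-D3(BJ)/def2-SVP in the gas phase; the other levels are single points on those structures.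

How high is the climb to this saddle point, and by how much does the answer differ when the level is changed? A word on conventions comes before any energy: energies are given in electronic energy at B3LYP-D3(BJ)/def2-SVP in the gas phase, unless something else is named, and a barrier is counted from the separated molecules.

For the geometry's own level the calculation finds a barrier in electronic energy above the separated molecules at B3LYP-D3(BJ)/def2-SVP in the gas phase that comes to 14.9 kcal/mol. What comes back on reaching the product? The same calculation has a reaction energy in electronic energy between the separate, relaxed molecules of the two sides at B3LYP-D3(BJ)/def2-SVP in the gas phase that comes to -13.8 kcal/mol.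

Next, the other functional with its first basis set. The single points yield a barrier in electronic energy above the separated molecules at M06-2X/6-31G(d)//B3LYP-D3(BJ)/def2-SVP in the gas phase that comes to 15.4 kcal/mol. Set against the starting value, in electronic energy in the gas phase, the change from B3LYP-D3(BJ)/def2-SVP to M06-2X/6-31G(d)//B3LYP-D3(BJ)/def2-SVP moves the barrier, counted from the separated molecules, by 0.5 kcal/mol, which counts as about the same. The product side here comes with a reaction energy in electronic energy between the separate, relaxed molecules of the two sides at M06-2X/6-31G(d)//B3LYP-D3(BJ)/def2-SVP in the gas phase that comes to -18.4 kcal/mol.

Then the second basis set. The computed result is a barrier in electronic energy above the separated molecules at M06-2X/6-311+G(d,p)//B3LYP-D3(BJ)/def2-SVP in the gas phase that comes to 17.1 kcal/mol, alongside a reaction energy in electronic energy between the separate, relaxed molecules of the two sides at M06-2X/6-311+G(d,p)//B3LYP-D3(BJ)/def2-SVP in the gas phase that comes to -16.3 kcal/mol. As for the difference from the geometry's own level, in electronic energy in the gas phase, the change from B3LYP-D3(BJ)/def2-SVP to M06-2X/6-311+G(d,p)//B3LYP-D3(BJ)/def2-SVP raises the barrier, counted from the separated molecules, by 2.2 kcal/mol.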